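Start with the bonds to be made and broken, atom label by atom label, in `[CH2:9]=[N+:5]=[N-:6].COC(=O)[C:7](SC)=[CH2:1]>>COC(=O)[C@:7]1(SC)[CH2:9][N:5]=[N:6][CH2:1]1`. The step drawn here, read from left to right, is a 1,3-dipolar cycloaddition of a diazo compound to an alkene.

Which bonds are new? There are two: C9-C7 and N6-C1. Is any bond broken outright? None is. C9-N5 drops to a single bond, and C7-C1 drops to a single bond as well. The link between N5 and N6 is drawn double on both sides of the arrow, with a formal charge on each nitrogen at the left and none at the right.

Now, what are the two molecules? The first is diazomethane, `[CH2:9]=[N+:5]=[N-:6]`, a chain of three heavy atoms. You have C9 as a methylene end with two hydrogens, N5 in the middle with the positive formal charge, and terminal N6 with the negative one. The second is `[CH2:1]=[C:7](SC)C(=O)OC`, an alkene with two different ends. C1 is a bare methylene end. C7 carries no hydrogen: it holds a methylthio group through sulfur and a methyl ester group through the carbonyl carbon.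

Which end meets which? The labels pair them for you: the diazo carbon C9 bonds to C7, the alkene carbon with both substituents, and terminal N6 bonds to the methylene carbon C1.

What is new in `COC(=O)[C:7]1(SC)[CH2:9][N:5]=[N:6][CH2:1]1`? You now see a ring of five atoms with two adjacent nitrogens, and in it C7 bears the methylthio group, the ester group and the two ring carbons C9 and C1. Each of those two ring carbons keeps its two hydrogens.

Both barriers are electronic energies in the gas phase, counted from the separated molecules, on geometries from B3LYP-D3(BJ)/def2-SVP. From B3LYP/def2-SVP to B3LYP-D3(BJ)/def2-SVP this step's barrier goes from 16.7 kcal/mol to 9.2 kcal/mol: by -7.5 kcal/mol. The 633 steps of its class computed alike show -8.4 kcal/mol in the median for that change, eight of ten between -10.2 kcal/mol and -6.8 kcal/mol: this step lies inside that span. For a next step of this class computed alike: add the class's median to the barrier at B3LYP/def2-SVP and allow for 1.8 kcal/mol: so near the sum came to the barrier at B3LYP-D3(BJ)/def2-SVP in eight of ten or more of these steps. For this step the sum is 8.3 kcal/mol and the barrier at B3LYP-D3(BJ)/def2-SVP 9.2 kcal/mol: 0.9 kcal/mol apart, within the allowance.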